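`N#CC[N:2]=[N+:1]=[N-:6].c1coc([C:4]#[CH:9])c1`

We start at the board with the ring of atoms in which the bonds change: five of them, N2, N1 and N6 from one molecule, C4 and C9 from the other. Written out, the step is `N#CC[N:2]=[N+:1]=[N-:6].c1coc([C:4]#[CH:9])c1>>N#CC[n:2]1[n:1][n:6][cH:9][c:4]1-c1ccco1`. The step drawn here, read from left to right, is a 1,3-dipolar cycloaddition of an azide to an alkyne.

Let us take the structures slowly, one at a time. On the left stands `N#CC[N:2]=[N+:1]=[N-:6]`. N2 carries a methylene group, and that methylene carries the cyano group. N2 is doubly bonded to N1, and N1 is doubly bonded to N6; N1 bears the formal positive charge and N6 the formal negative one. Beside it stands `[CH:9]#[C:4]c1ccco1`. C4 and C9 are joined by a triple bond, C4 carries the furan ring at the ring carbon next to oxygen, and C9 carries a hydrogen.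

On the right stands `N#CC[n:2]1[n:1][n:6][cH:9][c:4]1-c1ccco1`. N2 is now bonded to C4 and N6 to C9, so a five-membered ring is closed, with the methylene group on N2 and the furan ring on C4. N2-C4 and N6-C9 are the two new bonds. C4-C9, drawn as a triple bond on the left, is a ring bond on the right, and N2-N1 and N1-N6 are ring bonds as well.

We need to agree on terms before any numbers go up: here the level is B3LYP-D3(BJ)/def2-SVP in the gas phase, energies are told in electronic energy and a barrier is measured from the complex of the two partners, save where something else is named. In the same way, the bond orders are of Wiberg's kind, in the IAO basis.

Now we put a finger on the pairs that the new bonds join, N2 with C4 and N6 with C9. 3% of the way along the stretch of the path in which the bonds change, the electronic energy at B3LYP-D3(BJ)/def2-SVP in the gas phase lies 12.9 kcal/mol above the complex of the two partners; N2-C4 measures 2.50 Å (bond order 0.07), N6-C9 measures 2.47 Å (0.08).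

Where on that stretch does the transition state lie? 29% of the stretch of the path in which the bonds change lies before the transition state.

And how high does it stand? The calculation finds a barrier that comes to 18.5 kcal/mol in electronic energy above the complex of the two partners at B3LYP-D3(BJ)/def2-SVP in the gas phase. Beside that number we write a barrier that comes to 23.0 kcal/mol in electronic energy above the complex of the two partners at ωB97M-V/def2-TZVP//B3LYP-D3(BJ)/def2-SVP in the gas phase.

How far have the bond changes come at that saddle point? Judged by how far the bond changes have come at the transition state, 22% on average (under 40% early, over 60% late), the transition state is early; the per cent of the stretch says where it lies on the way, which is another measure. The path has a single stage.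

We go on past the saddle point and return to the same pairs, N2 with C4 and N6 with C9. 73% of the way along the stretch of the path in which the bonds change, the electronic energy at B3LYP-D3(BJ)/def2-SVP in the gas phase lies 18.7 kcal/mol below the complex of the two partners; N2-C4 measures 1.82 Å (bond order 0.81), N6-C9 measures 1.53 Å (1.07). At 73% of that stretch the path is not yet at its end: the energy there lies 49.5 kcal/mol above the minimum at the product end of the path. The calculation gives a -68.2 kcal/mol reaction energy in electronic energy between the minima at the two ends of the path at B3LYP-D3(BJ)/def2-SVP in the gas phase.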